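The tert-butyl member is drawn as `CC(C)(C)[C@@H:1]1[C:6](=O)[CH:5]=[C:9]1Cl>>CC(C)(C)/[CH:1]=[C:9](/Cl)[CH:5]=[C:6]=O`, and the bromo member as `O=[C:6]1[CH:5]=[C:9](Cl)[C@H:1]1Br>>O=[C:6]=[CH:5]/[C:9](Cl)=[CH:1]\Br`.

Taken from left to right as drawn, the one reaction is an electrocyclic ring opening of a cyclobutenone to a vinylketene and so is the other.

Both left-hand sides are four-membered carbon rings with a ketone group, one ring double bond and a chlorine atom on that double bond, and both right-hand sides are open chains. In each ring, C6 carries the oxygen, C5 carries a hydrogen and is double-bonded to C9, C9 carries the chlorine, and C1 carries a hydrogen and is bonded to both C9 and C6. On each right-hand side, the same four carbons form the unbranched chain C1, C9, C5, C6, with the oxygen on C6. C6-C1 breaks, and the ring is gone. C9-C1 rises to a double bond, C6-C5 rises to a double bond, and C5-C9 drops to a single bond. C6 thus has two double bonds on the right-hand side, one to oxygen and one to C5. The one group that is changed is the substituent on C1: a tert-butyl group in the tert-butyl member, a bromine atom in the bromo member. On the left-hand side it sits directly on the ring carbon whose bond to C6 breaks. On the right-hand side it sits on the same atom, now the chain-end carbon double-bonded to C9.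

The level B3LYP-D3(BJ)/def2-SVP and electronic energy are common to the four reaction energies; right-hand side less left-hand side, taken between the reactant and the product, each at its lowest located minimum: that is either member's reaction energy; structures are not part of the comparison: reactants and products are the gas-phase ones in both media; lower means further towards the negative; at 1.0 kcal/mol or less apart, two reaction energies are too close to call.

The reaction energies in the gas phase are 1.5 kcal/mol (the tert-butyl member) and -4.5 kcal/mol (the bromo member); the difference comes to 6.0 kcal/mol, and the lower value belongs to the bromo member.

In a conductor-like polarizable continuum model of acetonitrile, 2.6 kcal/mol is computed as the reaction energy of the tert-butyl member, -1.8 kcal/mol as that of the bromo member: the bromo member is lower in reaction energy by 4.4 kcal/mol.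

Run the bromo member's reaction forwards and the tert-butyl member's backwards, on paper: the energy of that exchange is the bromo member's reaction energy less the tert-butyl member's.

Between the gas phase and the conductor-like model of acetonitrile the shifts in reaction energy are +1.1 kcal/mol for the tert-butyl member, +2.7 kcal/mol for the bromo member; the difference between the two changes by 1.6 kcal/mol, from -6.0 kcal/mol to -4.4 kcal/mol.

For 275 pairs from 256 reactions of the class, a pair's difference changes by a median of 0.5 kcal/mol, against 1.8 kcal/mol for a reaction energy alone, both as sizes; in eight pairs out of ten the change is 1.0 kcal/mol or less; a lower member can be named in the gas phase in 198 pairs: in the conductor-like model of acetonitrile the same member is lower in 184, the other in none, and the call is too close in 14; that count includes this pair.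

If the pair is a new one of this class, no correction is applied: the difference in the gas phase is taken over in the conductor-like model of acetonitrile, and eight times out of ten that misses by 1.0 kcal/mol or less; the lower member stays the lower in 184 of 198 pairs that can be ranked; the 0.5 kcal/mol of a difference compares with 1.8 kcal/mol for a reaction energy on its own: at least double; the 1.0 kcal/mol reflects how the differences scatter, not how accurate the continuum model is.

Carried over unchanged, this pair's difference would be off by 1.6 kcal/mol, outside the 1.0 kcal/mol allowed; the bromo member stays the lower member, in the gas phase and in the conductor-like model of acetonitrile.

How often such an estimate holds was counted on some computed cases of the class; for further cases it may hold less often.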